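`[cH:7]1[cH:3][n:2][n:1][cH:11][n:6]1.CC(C)(C)/[CH:8]=[CH:10]/[N+](=O)[O-]`

A tert-butyl group sits on C8 and a nitro group on C10, the two carbons of the alkene, and each of these carbons carries one hydrogen. The other molecule is a triazine, a ring of three nitrogens and three carbons, whose C3 and C11 each carry one hydrogen as well: `[cH:7]1[cH:3][n:2][n:1][cH:11][n:6]1.CC(C)(C)/[CH:8]=[CH:10]/[N+](=O)[O-]>>CC(C)(C)[C@H:8]1[C@@H:3]2[CH:7]=[N:6][C@@H:11]([N:1]=[N:2]2)[C@@H:10]1[N+](=O)[O-]`.

The step drawn here, read from left to right, is a Diels-Alder reaction of an azine with an alkene.

Which bonds are new on the product side? C3-C8 forms, and C11-C10 forms. The carbon with the tert-butyl group thus becomes bonded to C3, which has N2 and C7 as ring neighbours. The carbon with the nitro group becomes bonded to C11, which stands between N1 and N6.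

Is any bond gone? No link between two atoms of the left side is missing on the right; what differs there is bond type. C8-C10 drops to a single bond. In the former ring, C3-N2, N1-C11, C11-N6 and C7-C3 each drop to a single bond, while N2-N1 and C7-N6 each rise to a double bond.

What stands on the right, then? One molecule, holding every atom of both molecules on the left. In it C3 and C11 are bridgeheads, joined by three bridges of two atoms each: C8 and C10, N2 and N1, C7 and N6. The drawing gives C3, C8, C10 and C11 a stereo mark each, and each of these carbons bears one hydrogen.

The comparison is of electronic energies in the gas phase; reaction energies are differences between the separate, relaxed molecules of the two sides; both levels are run on one set of geometries, from B3LYP-D3(BJ)/def2-SVP.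

For this step the calculation gives a reaction energy of -0.6 kcal/mol at B3LYP/def2-SVP and of -12.7 kcal/mol at B3LYP-D3(BJ)/def2-SVP; the shift is -12.1 kcal/mol.

For this class (586 counted steps), shifts run from -12.3 kcal/mol to -8.6 kcal/mol in eight cases of ten, with a median of -10.4 kcal/mol; this step, one of those counted, lies inside that span.

Given a further step of the class, the class's rule gives that step's reaction energy at B3LYP-D3(BJ)/def2-SVP as the one at B3LYP/def2-SVP less 10.4 kcal/mol, allowing 1.9 kcal/mol (how far that span reaches from its median); the margin tells how well the one level can stand in for the other in this class, not how accurate either is.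

This step by the rule: -0.6 kcal/mol less 10.4 kcal/mol comes to -11.0 kcal/mol, where B3LYP-D3(BJ)/def2-SVP gives -12.7 kcal/mol; the difference, 1.7 kcal/mol, is inside the margin.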